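`[H]/N=[C:6]1\[O:1][CH2:2][C@@H:3]1O`

The bonds that change lie in a ring of four atoms, O1, C2, C3 and C6, and at the saddle point these reacting atoms form that ring. The reactant `[H]/N=[C:6]1\[O:1][CH2:2][C@@H:3]1O` carries an imino group on C6 and a hydroxyl group on C3, while C2 is a methylene group between O1 and C3. The whole step is `[H]/N=[C:6]1\[O:1][CH2:2][C@@H:3]1O>>[O:1]=[CH2:2].N=[C:6]=[CH:3]O`. Two bonds break: C3-C2 breaks and O1-C6 breaks. Of the two bonds that stay, C2-O1 rises to a double bond, and C3-C6 rises to a double bond. The molecule thus splits into two fragments, `[CH2:2]=[O:1]` from O1 and C2, and `N=[C:6]=[CH:3]O` from C6 and C3 with the imino and hydroxyl groups still attached.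

The saddle point and the minima on both sides of it were optimised at B3LYP-D3(BJ)/def2-SVP; each other level enters as a single point on those structures. How high is the barrier of this cleavage? And by how much does the number differ when another level evaluates the same structures? An energy needs a convention: the level is B3LYP-D3(BJ)/def2-SVP in the gas phase and the energies are given in electronic energy, unless something else is named; a barrier is counted from the minimum at the reactant end of the path.

The shifts come before the barriers. With the dispersion term left out, going from B3LYP-D3(BJ)/def2-SVP to B3LYP/def2-SVP//B3LYP-D3(BJ)/def2-SVP, in electronic energy in the gas phase, moves the barrier, counted from the minimum at the reactant end of the path, by 0.6 kcal/mol, which counts as about the same. For the remaining level, going from B3LYP-D3(BJ)/def2-SVP to M06-2X/def2-TZVP//B3LYP-D3(BJ)/def2-SVP, in electronic energy in the gas phase, raises the barrier, counted from the minimum at the reactant end of the path, by 6.6 kcal/mol.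

The barriers themselves are taken in the same order of levels. At the level of the geometry, the calculation finds a barrier of 58.0 kcal/mol in electronic energy above the minimum at the reactant end of the path at B3LYP-D3(BJ)/def2-SVP in the gas phase. The single point next in line yields a barrier of 58.6 kcal/mol in electronic energy above the minimum at the reactant end of the path at B3LYP/def2-SVP//B3LYP-D3(BJ)/def2-SVP in the gas phase. For the third level the computed value is a barrier of 64.6 kcal/mol in electronic energy above the minimum at the reactant end of the path at M06-2X/def2-TZVP//B3LYP-D3(BJ)/def2-SVP in the gas phase.

The reaction energies of the cleavage are given likewise. The minima at the two ends are separated by a 33.8 kcal/mol reaction energy in electronic energy between the minima at the two ends of the path at B3LYP-D3(BJ)/def2-SVP in the gas phase. The second level has a 33.0 kcal/mol reaction energy in electronic energy between the minima at the two ends of the path at B3LYP/def2-SVP//B3LYP-D3(BJ)/def2-SVP in the gas phase. The third level returns a 36.4 kcal/mol reaction energy in electronic energy between the minima at the two ends of the path at M06-2X/def2-TZVP//B3LYP-D3(BJ)/def2-SVP in the gas phase.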